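I start with what is drawn. One partner is `[CH:1]#[N+:4][O-:8]`, three heavy atoms in a row, a hydrogen on C1, a formal plus on N4 and a formal minus on O8. The other is `O=C1CCC[CH:7]=[C:2]1F`, a six-membered ring. C2 carries the fluorine and sits next to the carbonyl carbon. C7 carries a hydrogen and a ring methylene. C1-C2 forms and O8-C7 forms, so a new ring closes in `O=C1CCC[C@H:7]2[O:8][N:4]=[CH:1][C@@:2]12F`. The reacting atoms form a ring of five atoms at the transition state.

What height would one expect? The forecaster reasoned that C2 becomes quaternary and that the alkene gives up its conjugation with the carbonyl group. Both should push the barrier up against a simple terminal alkene. The forecaster thought the small, unsubstituted dipole would pull the other way. For the reaction energy, the forecaster argued that trading pi bonds for two sigma bonds should release a lot of energy. It reasoned that the fused product and the lost conjugation would trim that release somewhat.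

Now I need a convention: energies are given in electronic energy at ωB97M-V/def2-TZVP//B3LYP-D3(BJ)/def2-SVP in the gas phase, unless something else is named, and a barrier is counted from the separated molecules. The saddle point then stands at a barrier in electronic energy above the separated molecules at ωB97M-V/def2-TZVP//B3LYP-D3(BJ)/def2-SVP in the gas phase that comes to 14.2 kcal/mol. On the height: the blind forecast of 14.0 kcal/mol for the barrier in electronic energy above the separated molecules at ωB97M-V/def2-TZVP//B3LYP-D3(BJ)/def2-SVP in the gas phase came out 0.2 kcal/mol too low, which counts as a hit. The product side gives a -44.4 kcal/mol reaction energy in electronic energy between the separate, relaxed molecules of the two sides at ωB97M-V/def2-TZVP//B3LYP-D3(BJ)/def2-SVP in the gas phase. The blind forecast of -40.0 kcal/mol for the reaction energy in electronic energy between the separate, relaxed molecules of the two sides at ωB97M-V/def2-TZVP//B3LYP-D3(BJ)/def2-SVP in the gas phase came out 4.4 kcal/mol too high.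

Same saddle point, other kinds of energy. I go step by step. With vibrations at rest, going from electronic energy to electronic energy with zero-point energy at B3LYP-D3(BJ)/def2-SVP in the gas phase raises the barrier, counted from the separated molecules, by 1.1 kcal/mol. Next, going from electronic energy to enthalpy at B3LYP-D3(BJ)/def2-SVP in the gas phase moves the barrier, counted from the separated molecules, by 0.1 kcal/mol, which counts as about the same. The free energy comes next, and I get a barrier in free energy (harmonic, 1 atm) above the separated molecules at ωB97M-V/def2-TZVP//B3LYP-D3(BJ)/def2-SVP in the gas phase that comes to 26.7 kcal/mol. With the low modes treated differently I find a barrier in free energy (low modes after Grimme, 1 atm) above the separated molecules at ωB97M-V/def2-TZVP//B3LYP-D3(BJ)/def2-SVP in the gas phase that comes to 26.8 kcal/mol. The standard state of a free energy for dissolved species is a fixed concentration of one mole per litre for each species, where a gas uses a fixed pressure. On that concentration scale the calculation yields a barrier in free energy (harmonic, 1 M) above the separated molecules at ωB97M-V/def2-TZVP//B3LYP-D3(BJ)/def2-SVP in the gas phase that comes to 24.8 kcal/mol.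

Last, I ask from where the count starts. With the other starting point I obtain a barrier in electronic energy above the complex of the two partners at ωB97M-V/def2-TZVP//B3LYP-D3(BJ)/def2-SVP in the gas phase that comes to 20.3 kcal/mol. In free energy the same zero has a barrier in free energy (harmonic, 1 atm) above the complex of the two partners at ωB97M-V/def2-TZVP//B3LYP-D3(BJ)/def2-SVP in the gas phase that comes to 22.7 kcal/mol. For the geometry level, counted from the complex of the two partners the barrier in electronic energy at B3LYP-D3(BJ)/def2-SVP in the gas phase is 8.1 kcal/mol higher than counted from the separated molecules. One caution: in a basis of this size each partner borrows the other's basis functions once the two are close, which lowers the complex and the transition state by a few kcal/mol against the separated molecules (basis-set superposition).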